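`CC(C)/[CH:8]=[S+:6]/[O-:7].C/[CH:2]=[CH:9]/C(F)(F)F>>CC(C)[C@@H:8]1[S:6][O:7][C@H:9](C(F)(F)F)[C@H:2]1C`

`CC(C)/[CH:8]=[S+:6]/[O-:7].C/[CH:2]=[CH:9]/OC(F)(F)F>>CC(C)[C@H:8]1[S:6][O:7][C@@H:9](OC(F)(F)F)[C@@H:2]1C`

One class holds both reactions shown: taken from left to right as drawn, either one is a 1,3-dipolar cycloaddition of a sulfine (a thiocarbonyl oxide) to an alkene.

The trifluoromethyl member and the trifluoromethoxy member differ in one group, the one on C9: a trifluoromethyl group, bonded to C9 through its carbon atom, in the former, and a trifluoromethoxy group, bonded to C9 through its oxygen atom, in the latter. On the left-hand side of each reaction stand two molecules. One is the sulfine, common to both members: C8 carries an isopropyl group and a hydrogen atom and is double-bonded to S6, which bears a positive formal charge and is joined to O7, which bears a negative one. The other is an alkene with a double bond between C2 and C9 and a methyl group on C2. On the right-hand side stands one molecule without formal charges, a saturated ring of five atoms: C8, S6, O7, C9 and C2, in that order. Two bonds form, C8-C2 and O7-C9. C8-S6 drops to a single bond. C2-C9 drops to a single bond. On both sides the changed group sits on C9, itself an atom whose bonds change: on the left-hand side it is an alkene carbon, on the right-hand side the ring carbon bonded to O7.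

What is compared throughout is the electronic reaction energy in the gas phase; reactants and products keep the structures optimised at B3LYP-D3(BJ)/def2-SVP, at whichever level their energy is computed; two reaction energies within 1.0 kcal/mol of each other are too close to call; otherwise the more negative one is named as the lower; either member's reaction energy is a difference between the separate, relaxed molecules of the two sides: right-hand side less left-hand side. The trifluoromethyl member's reaction energy at M06-2X/def2-TZVP amounts to -35.8 kcal/mol, the trifluoromethoxy member's to -41.6 kcal/mol: a difference of 5.8 kcal/mol, and the trifluoromethoxy member lies lower. For the reaction energy at ωB97M-V/def2-TZVP the calculation returns -35.2 kcal/mol for the trifluoromethyl member and -41.7 kcal/mol for the trifluoromethoxy member: a difference of 6.5 kcal/mol, and the trifluoromethoxy member lies lower. On paper, the trifluoromethoxy member's reaction forwards and the trifluoromethyl member's backwards add up to an exchange, whose energy is the trifluoromethoxy member's reaction energy less the trifluoromethyl member's. Between M06-2X/def2-TZVP and ωB97M-V/def2-TZVP the shifts in reaction energy are +0.6 kcal/mol for the trifluoromethyl member, -0.1 kcal/mol for the trifluoromethoxy member: the difference goes from -5.8 kcal/mol to -6.5 kcal/mol, a change of 0.7 kcal/mol. The count for this class covers 480 pairs built from 376 reactions: the median shift of a reaction energy is 0.6 kcal/mol in size, the median change of a difference 0.3 kcal/mol; eight in ten differences change by 0.7 kcal/mol or less; of 354 pairs with a lower member at M06-2X/def2-TZVP, that member is still the lower at ωB97M-V/def2-TZVP in 334, the other one in none, and the call is too close in 20; that count includes this pair. For one more pair from the class, the difference at M06-2X/def2-TZVP serves as the estimate at ωB97M-V/def2-TZVP, to within 0.7 kcal/mol eight times out of ten; of the 354 ranked pairs the ranking survives in 334; for a single reaction energy the median shift is 0.6 kcal/mol, two times the difference's 0.3 kcal/mol or more; what is measured is the change of level, not the error of either level. Held against that rule, this pair's difference changes by 0.7 kcal/mol, within the rule's 0.7 kcal/mol; at M06-2X/def2-TZVP as at ωB97M-V/def2-TZVP, the lower reaction energy belongs to the trifluoromethoxy member.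

How often such an estimate holds was counted on some computed cases of the class; for further cases it may hold less often.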